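I start with what is drawn. The ring is `CO[c:3]1[cH:8][cH:6]o[cH:2]1`. It has five members. The methoxy group sits on C3. C3 is bonded to C2, and C2 is bonded to the ring oxygen. C6 is bonded to the ring oxygen and to C8. The second molecule is `Fc1c(F)c(F)c(C[CH:4]=[O:1])c(F)c1F`. C4 and O1 make up its aldehyde group. C4 bears a methylene, and the methylene bears a pentafluorophenyl ring.

New bonds must reach C2 and C6 from C4 and O1. That leaves two pairings. One is `CO[c:3]1[cH:8][cH:6]o[cH:2]1.Fc1c(F)c(F)c(C[CH:4]=[O:1])c(F)c1F>>CO[C:3]1=[CH:8][C@H:6]2O[C@@H:2]1[O:1][C@H:4]2Cc1c(F)c(F)c(F)c(F)c1F`: C6-C4 forms and C2-O1 forms. These are the para paths. The other is `CO[c:3]1[cH:8][cH:6]o[cH:2]1.Fc1c(F)c(F)c(C[CH:4]=[O:1])c(F)c1F>>CO[C:3]1=[CH:8][C@@H:6]2O[C@H:2]1[C@@H:4](Cc1c(F)c(F)c(F)c(F)c1F)[O:1]2`: C2-C4 forms and C6-O1 forms. These are the meta paths. Each pairing comes as endo and as exo. That gives four paths. In all four, C4-O1 drops to a single bond and C8-C3 rises to a double bond. In each, the reacting atoms form a ring of six atoms at the transition state.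

The forecaster reasoned that the methoxy group would make C2 the nucleophilic end of the ring. It reasoned that C4 would be the electrophilic end of the aldehyde group. The forecaster expected that pairing C2 with C4 would favour the meta paths. The para paths should run against that polarization and lie clearly higher. Within each pairing the forecaster expected endo slightly below exo. It pictured an attractive contact between the pentafluorophenyl ring and the five-membered ring on the endo paths. It judged that the pairing would outweigh the split between endo and exo.

Energies now. What follows is electronic energy at ωB97M-V/def2-TZVP on geometries from B3LYP-D3(BJ)/def2-SVP in the gas phase, with each barrier counted from the separated molecules, wherever nothing else is named. As for the four barriers, the blind forecast that the barriers would rise in the order the endo meta path, the exo meta path, the endo para path and the exo para path holds as far as the calculation tells them apart: in rising order of the barrier in electronic energy above the separated molecules at ωB97M-V/def2-TZVP//B3LYP-D3(BJ)/def2-SVP in the gas phase: the exo meta path, 17.0 kcal/mol, and the endo meta path, 17.6 kcal/mol, about the same; the endo para path, 22.6 kcal/mol, and the exo para path, 22.7 kcal/mol, about the same.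

I walk to the saddle points next. On the para side I meet lengths of 1.87 Å for C6-C4 and 2.00 Å for C2-O1 at the transition state of the endo para path. Its exo counterpart has lengths of 1.84 Å for C6-C4 and 2.05 Å for C2-O1 at the transition state of the exo para path. On the meta side I find lengths of 1.81 Å for C2-C4 and 2.11 Å for C6-O1 at the transition state of the exo meta path. Its endo counterpart has lengths of 1.85 Å for C2-C4 and 2.07 Å for C6-O1 at the transition state of the endo meta path.

Now the gaps. The barrier in electronic energy above the separated molecules at ωB97M-V/def2-TZVP//B3LYP-D3(BJ)/def2-SVP in the gas phase of the exo meta path lies 5.6 kcal/mol below that of the endo para path. The barrier in electronic energy above the separated molecules at ωB97M-V/def2-TZVP//B3LYP-D3(BJ)/def2-SVP in the gas phase of the exo para path lies 5.7 kcal/mol above that of the exo meta path. I turn to the two meta paths. The barrier in electronic energy above the separated molecules at ωB97M-V/def2-TZVP//B3LYP-D3(BJ)/def2-SVP in the gas phase of the endo meta path and that of the exo meta path lie 0.6 kcal/mol apart, which counts as about the same. The exo meta path and the endo meta path lie too close to name a winner. The series as a whole spans a range of 5.7 kcal/mol between the lowest and the highest value of the barrier in electronic energy above the separated molecules at ωB97M-V/def2-TZVP//B3LYP-D3(BJ)/def2-SVP in the gas phase in the series.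

What sets these saddle points apart? I ask how far the bonds have come. Bond orders are Wiberg bond orders in the IAO basis, at B3LYP-D3(BJ)/def2-SVP. On average the two forming bonds stand at 52% of their change in bond order at the transition state of the endo para path, with a synchronicity of 0.77 at the transition state of the endo para path. On average the two forming bonds stand at 52% of their change in bond order at the transition state of the exo para path, with a synchronicity of 0.74 at the transition state of the exo para path. On average the two forming bonds stand at 51% of their change in bond order at the transition state of the exo meta path, with a synchronicity of 0.68 at the transition state of the exo meta path. On average the two forming bonds stand at 50% of their change in bond order at the transition state of the endo meta path, with a synchronicity of 0.72 at the transition state of the endo meta path. I commit to the position next. The transition state is central in all four paths.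

Now I compare the two new bonds inside each path. At the transition state of the endo para path, C6-C4 is further along than C2-O1. At the transition state of the exo para path, C2-O1 is less advanced than C6-C4. At the transition state of the exo meta path, C6-O1 is less advanced than C2-C4. At the transition state of the endo meta path, C2-C4 is further along than C6-O1.

And the products? In rising order of the reaction energy in electronic energy between the separate, relaxed molecules of the two sides at ωB97M-V/def2-TZVP//B3LYP-D3(BJ)/def2-SVP in the gas phase: the exo meta path, -6.3 kcal/mol, and the endo meta path, -6.0 kcal/mol, and the exo para path, -5.8 kcal/mol, and the endo para path, -5.3 kcal/mol, about the same.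

Each path has a second barrier figure, and I read them in turn. Exo meta comes to a barrier on the exo meta path of 14.6 kcal/mol in electronic energy above the separated molecules at B3LYP-D3(BJ)/def2-SVP in the gas phase. Endo meta shows a barrier on the endo meta path of 14.7 kcal/mol in electronic energy above the separated molecules at B3LYP-D3(BJ)/def2-SVP in the gas phase. Endo para has a barrier on the endo para path of 18.6 kcal/mol in electronic energy above the separated molecules at B3LYP-D3(BJ)/def2-SVP in the gas phase. Exo para has a barrier on the exo para path of 19.9 kcal/mol in electronic energy above the separated molecules at B3LYP-D3(BJ)/def2-SVP in the gas phase.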